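How high is the climb to the new ring in this molecule? Look at the reaction as drawn: `Clc1[c:2]c(c(c(c1)C(C)=O)O)N(C(c1n[nH]nn1)=O)C[CH:9]=[CH2:4]>>n1c(C(N2C[C@@H:9]([CH2:4])[c:2]3c(Cl)cc(c(c23)O)C(=O)C)=O)n[nH]n1`.

In kind, the step is a closure of a five-membered ring by an aryl radical onto an allyl group.

Read the reactant from the benzene ring outward. C2 bears no hydrogen and carries the radical centre. What are its neighbours in the ring? One is the carbon with the chlorine, the other the carbon with the nitrogen. That nitrogen holds two groups: the allyl chain and a carbonyl group joined to a tetrazole ring. Elsewhere on the benzene ring stand a hydroxyl group and an acetyl group. In the allyl chain, C9 is the inner alkene carbon and C4 the terminal one.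

What has to change? C9-C2 forms, and no bond breaks. C4-C9 falls to a single bond. In the product, C4 is a methylene group bearing the radical centre, and C9 is a ring atom holding that methylene.

So what does the transition state look like? How far apart are C9 and C2 there, and how long is the alkene bond? The transition state shows C9-C2 at 2.30 Å in the transition state and C4-C9 measuring 1.35 Å in the transition structure. Set that beside the two sides of the step: the reactant has a C4-C9 separation of 1.32 Å at the reactant end of the path, and the product has C9-C2 measuring 1.52 Å at the path's product end and C4-C9 measuring 1.48 Å at the path's product end.

Now to the energies. For all that come next, counting starts at the minimum on the reactant side, in gas-phase free energy (low modes after Grimme, at 298 K and 1 atm).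

OrbMol v2 (a neural network potential) supplied energies and structures.

How high is the climb, then? The computation yields a barrier that comes to 3.4 kcal/mol. And the balance of the whole step? For that you have a reaction energy that comes to -31.5 kcal/mol from start to end of the path. The path was followed from one starting conformer. The potential aims to copy ωB97M-V/def2-TZVPD.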